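`O=[C:3]=[CH:6]Cl.COC(=O)[CH:2]=[O:4]>>COC(=O)[C@H:2]1[C@@H:6](Cl)[C:3](=O)[O:4]1`

`O=[C:3]=[CH:6]Cl.CC(C)[CH:2]=[O:4]>>CC(C)[C@H:2]1[C@@H:6](Cl)[C:3](=O)[O:4]1`

One class holds both reactions shown: taken from left to right as drawn, either one is a [2+2] cycloaddition of a ketene with a carbonyl compound to a beta-lactone.

The left-hand side of the methoxycarbonyl member and of the isopropyl member holds the same chloroketene, in which C3 bears the terminal oxygen and C6 bears chlorine and hydrogen. Beside it stands an aldehyde, with C2 bearing hydrogen and doubly bonded to O4. The right-hand side of each member is a single molecule with a four-membered ring of three carbons and one oxygen. Around that ring, C2 is joined to C6, C6 to C3, C3 to O4 and O4 to C2. In both members the new bonds are C6-C2 and C3-O4. C6-C3 and C2-O4, double on the left-hand side, each drops to a single bond. The one group that is changed stands on C2: a methoxycarbonyl group in the methoxycarbonyl member, an isopropyl group in the isopropyl member. On the left-hand side this group is attached directly to an atom of the C2-O4 double bond. On the right-hand side it is attached to the same atom, a ring carbon, and stands next to C6 and O4.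

The structures of reactants and products were optimised once, at B3LYP-D3(BJ)/def2-SVP, and both levels use them; two reaction energies within 1.0 kcal/mol of each other are too close to call; otherwise the more negative one is named as the lower; the reaction energies compared are electronic ones, for the gas phase; either member's reaction energy is a difference between the separate, relaxed molecules of the two sides: right-hand side less left-hand side.

For the reaction energy at B3LYP-D3(BJ)/def2-SVP the calculation returns -40.1 kcal/mol for the methoxycarbonyl member and -38.4 kcal/mol for the isopropyl member; the two differ by 1.7 kcal/mol, with the methoxycarbonyl member the lower.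

The reaction energies at B3LYP-D3(BJ)/def2-TZVP are -33.9 kcal/mol (the methoxycarbonyl member) and -32.1 kcal/mol (the isopropyl member), so that the methoxycarbonyl member lies 1.8 kcal/mol lower.

The difference, the isopropyl member's reaction energy less the methoxycarbonyl member's, is what a formal exchange would cost or give: the isopropyl member's reaction forwards together with the methoxycarbonyl member's backwards.

Between B3LYP-D3(BJ)/def2-SVP and B3LYP-D3(BJ)/def2-TZVP the shifts in reaction energy are +6.2 kcal/mol for the methoxycarbonyl member, +6.3 kcal/mol for the isopropyl member; the difference reads +1.7 kcal/mol at B3LYP-D3(BJ)/def2-SVP and +1.8 kcal/mol at B3LYP-D3(BJ)/def2-TZVP and so changes by 0.1 kcal/mol.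

The count for this class covers 461 pairs built from 357 reactions: a reaction energy shifts by 6.2 kcal/mol in the median, a difference by 0.4 kcal/mol (sizes only); eight in ten differences change by 1.1 kcal/mol at most; of 393 pairs with a lower member at B3LYP-D3(BJ)/def2-SVP, that member is still the lower at B3LYP-D3(BJ)/def2-TZVP in 382, the other one in none, and the call is too close in 11; this pair is part of that count.

Given a further pair from this class, carry the difference at B3LYP-D3(BJ)/def2-SVP over unchanged; eight times out of ten the difference at B3LYP-D3(BJ)/def2-TZVP lies within 1.1 kcal/mol of that; the ranking is kept in 382 of 393 ranked pairs; the 0.4 kcal/mol of a difference compares with 6.2 kcal/mol for a reaction energy on its own: at least double; whether either level is right in itself, these counts do not say.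

This pair's own difference changes by 0.1 kcal/mol between the two settings, within the rule's 1.1 kcal/mol; the methoxycarbonyl member stays the lower member, at B3LYP-D3(BJ)/def2-SVP and at B3LYP-D3(BJ)/def2-TZVP.

How often such an estimate holds was counted on some computed cases of the class; for further cases it may hold less often.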